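Bonds to make, bonds to break, in `CC[S@@:8](=O)COC.C1CC1[C:1](=[O:9])[O:5][OH:4]>>CC[S:8](=O)(COC)=[O:4].C1CC1[C:1]([OH:9])=[O:5]`. S8-O4 forms and H4-O9 forms. O4-H4 breaks and O4-O5 breaks. O5-C1 rises to a double bond, and C1-O9 drops to a single bond. I read the atoms off once more. O4 sits between H4 and O5, O5 is on C1, and O9 is the carbonyl oxygen on C1. So the terminal peroxide oxygen ends up on sulfur, its hydrogen ends up on the former carbonyl oxygen, and the two products are `CCS(=O)(=O)COC` and `O=C(O)C1CC1`.

As drawn, from left to right, this step is an oxidation of a sulfoxide to a sulfone by a peracid. The barrier is computed for the neutral sulfoxide and the neutral peracid in the gas phase, so it gives no rate, and this step alone does not show how a sulfoxide compares with its sulfide.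

Now my open questions. How high is the saddle point that carries all this? Does that height stay put when I change the kind of energy? Does it stay put when I change the place I count from?

I fix my convention: what follows is electronic energy at ωB97M-V/def2-TZVP on geometries from B3LYP-D3(BJ)/def2-SVP in the gas phase, with each barrier counted from the separated molecules, wherever nothing else is named. I land on a barrier of 16.7 kcal/mol at ωB97M-V/def2-TZVP//B3LYP-D3(BJ)/def2-SVP in the gas phase, in electronic energy, above the separated molecules. That is my anchor.

Now I take the kinds of energy one at a time. Zero-point energy comes next, with a barrier of 16.6 kcal/mol at ωB97M-V/def2-TZVP//B3LYP-D3(BJ)/def2-SVP in the gas phase, in electronic energy with zero-point energy, above the separated molecules. Enthalpy is my next stop, with a barrier of 16.8 kcal/mol at ωB97M-V/def2-TZVP//B3LYP-D3(BJ)/def2-SVP in the gas phase, in enthalpy, above the separated molecules.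

The free energy of activation is the difference in free energy between the saddle point and the state the count starts from.

The harmonic treatment brings a barrier of 28.0 kcal/mol at ωB97M-V/def2-TZVP//B3LYP-D3(BJ)/def2-SVP in the gas phase, in free energy (harmonic, 1 atm), above the separated molecules. The treatment of low modes is my next move, and it brings a barrier of 29.6 kcal/mol at ωB97M-V/def2-TZVP//B3LYP-D3(BJ)/def2-SVP in the gas phase, in free energy (low modes after Grimme, 1 atm), above the separated molecules. Then I switch the standard state. The harmonic treatment now brings a barrier of 26.2 kcal/mol at ωB97M-V/def2-TZVP//B3LYP-D3(BJ)/def2-SVP in the gas phase, in free energy (harmonic, 1 M), above the separated molecules. The Grimme treatment now brings a barrier of 27.7 kcal/mol at ωB97M-V/def2-TZVP//B3LYP-D3(BJ)/def2-SVP in the gas phase, in free energy (low modes after Grimme, 1 M), above the separated molecules.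

That covers the kinds of energy. Where does the count begin? I move the start of the count. The climb now comes out as a barrier of 22.2 kcal/mol at ωB97M-V/def2-TZVP//B3LYP-D3(BJ)/def2-SVP in the gas phase, in electronic energy, above the complex of the two partners. I repeat the count in free energy and get a barrier of 22.4 kcal/mol at ωB97M-V/def2-TZVP//B3LYP-D3(BJ)/def2-SVP in the gas phase, in free energy (harmonic, 1 atm), above the complex of the two partners. With the Grimme treatment I get a barrier of 21.9 kcal/mol at ωB97M-V/def2-TZVP//B3LYP-D3(BJ)/def2-SVP in the gas phase, in free energy (low modes after Grimme, 1 atm), above the complex of the two partners.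

Where does the step lead?

The path has a reaction energy of -76.4 kcal/mol at ωB97M-V/def2-TZVP//B3LYP-D3(BJ)/def2-SVP in the gas phase, in electronic energy, between the minima at the two ends of the path.

The path shows a reaction energy of -62.7 kcal/mol at B3LYP-D3(BJ)/def2-SVP in the gas phase, in electronic energy, between the minima at the two ends of the path.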